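Let us take this case slowly, and start with what you can read off the two structures. The first partner is `CC(=O)[CH:7]=[N+:6]=[N-:8]`. Its carbon C7 carries one hydrogen and an acetyl group, and it is joined to N6, which bears the formal positive charge. N6 is joined in turn to the terminal nitrogen N8, which bears the formal negative charge. The second partner is `CO/[CH:2]=[CH:1]/C`. Here C2 carries a methoxy group, C1 carries a methyl group, and the two carbons are joined by a double bond with the trans arrangement as drawn.

Now look at the product, `CO[C@@H:2]1[C@H:7](C(C)=O)[N:6]=[N:8][C@H:1]1C`. What has to happen? Two bonds form: C7-C2 is a new bond and N8-C1 is a new bond. C2-C1 drops to a single bond, and C7-N6 drops to a single bond as well. The ring of the product holds three carbons and two nitrogens, with the acetyl group, the methoxy group and the methyl group on three neighbouring ring carbons. At the transition state the reacting atoms form a ring of five atoms, and the carbonyl of the acetyl group is turned s-trans to the reacting C7-N6 double bond.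

That leaves you with questions that the drawing alone does not answer. How many stages does the path have? Where on it does the transition state lie? How far have the two new bonds come there? And how high is the barrier?

Two conventions are needed for the walk along the path. On energies, barriers are counted from the complex of the two partners; unless something else is named they are given in electronic energy, in the gas phase, at B3LYP-D3(BJ)/def2-SVP. On bonds, the bond orders are of Wiberg's kind, in the IAO basis.

How many stages, then? In the calculation, the path has a single stage.

Begin at the reactant end and look at the two gaps that have to close, the one from C7 to C2 and the one from N8 to C1. 4% into the stretch of the path in which the bonds change, the electronic energy at B3LYP-D3(BJ)/def2-SVP in the gas phase stands at 12.9 kcal/mol above the complex of the two partners; C7-C2 is 2.63 Å long (bond order 0.06), N8-C1 is 2.47 Å long (0.07).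

Where is the top? The computed path shows that the transition state lies at 41% of the stretch of the path in which the bonds change. By the computed bond orders, judged by how far the bond changes have come, the transition state is early. And the two new bonds at that place? By the same measure, at the transition state, N8-C1 and C7-C2 are about equally far along.

Go on past the top and look again at the same two distances and their bond orders. 52% into the stretch of the path in which the bonds change, the electronic energy at B3LYP-D3(BJ)/def2-SVP in the gas phase stands at 22.4 kcal/mol above the complex of the two partners; C7-C2 is 2.16 Å long (bond order 0.48), N8-C1 is 2.01 Å long (0.53).

You can also ask of each new bond where its own midpoint falls. For the carbon-carbon bond, C7-C2 is half changed at 51% of the stretch of the path in which the bonds change. For the nitrogen-carbon bond, N8-C1 is half changed at 48% of that stretch.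

What remains is the height of the barrier. The optimised saddle point gives a barrier in electronic energy above the complex of the two partners at B3LYP-D3(BJ)/def2-SVP in the gas phase that comes to 24.1 kcal/mol. On the same geometries, the second method yields a barrier in electronic energy above the complex of the two partners at ωB97M-V/def2-TZVP//B3LYP-D3(BJ)/def2-SVP in the gas phase that comes to 26.7 kcal/mol.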